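Notes to self. Read the groups off the drawing. `C/[N:6]=[N+:3](\C)[N-:2]C(=O)C(F)(F)F` is a chain of three nitrogens: N6 carries a methyl group and is drawn double to N3, the middle atom N3 carries another methyl group and the formal plus charge, and N2 carries the formal minus charge and a trifluoroacetyl group, with the carbonyl carbon bonded straight to N2. The alkene `C[Se][CH:5]=[CH2:1]` has the methylseleno group on C5, joined through selenium, and C1 is a bare methylene end; C1 and C5 are drawn as a double bond. The whole step as drawn is `C/[N:6]=[N+:3](\C)[N-:2]C(=O)C(F)(F)F.C[Se][CH:5]=[CH2:1]>>C[Se][C@H:5]1[N:2](C(=O)C(F)(F)F)[N:3](C)[N:6](C)[CH2:1]1`.

The step drawn here, read from left to right, is a 1,3-dipolar cycloaddition of an azimine to an alkene.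

Matching atoms across the arrow, two bonds form: N6-C1 and N2-C5. So the carbon with the methylseleno group ends up on the nitrogen with the trifluoroacetyl group, and the methylene carbon ends up on the nitrogen with the methyl group at the end of the chain. N6-N3 drops to a single bond, and C1-C5 drops to a single bond. The product `C[Se][C@@H:5]1[CH2:1][N:6](C)[N:3](C)[N:2]1C(=O)C(F)(F)F` has a five-membered ring, with N3 between N2 and N6, C5 on N2, and C1 on N6. That ring takes C1 and C5 from the alkene and N2, N3 and N6 from the other molecule; the methyl groups, the trifluoroacetyl group and the methylseleno group all stay outside it. As drawn, the product has formal charges on neither N3 nor N2, and C5 is a stereocentre. This path goes through the endo transition state, judged by the methylseleno group, and the reacting atoms form a ring of five atoms there.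

For the numbers, the bond orders are of Wiberg's kind, in the IAO basis. On energies: barriers are counted from the complex of the two partners; unless something else is named they are given in electronic energy, in the gas phase, at B3LYP-D3(BJ)/def2-SVP.

The atoms to watch are the two pairs of N6-C1 and N2-C5. How far apart are they partway up the climb? 24% into the stretch of the path in which the bonds change, the electronic energy at B3LYP-D3(BJ)/def2-SVP in the gas phase stands at 8.3 kcal/mol above the complex of the two partners; N6-C1 is 2.29 Å long (bond order 0.19), N2-C5 is 2.47 Å long (0.13).

Next, the saddle point itself. Where does the transition state lie? The transition state lies at 48% of the stretch of the path in which the bonds change. Judged by how far the bond changes have come, the transition state is early.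

How high does the transition state stand? The calculation finds a barrier of 12.2 kcal/mol in electronic energy above the complex of the two partners at B3LYP-D3(BJ)/def2-SVP in the gas phase. Beside it stands a barrier of 16.2 kcal/mol in electronic energy above the complex of the two partners at ωB97M-V/def2-TZVP//B3LYP-D3(BJ)/def2-SVP in the gas phase. The path runs in one stage.

How long are N6-C1 and N2-C5 on the product side of the transition state? 99% into the stretch of the path in which the bonds change, the electronic energy at B3LYP-D3(BJ)/def2-SVP in the gas phase stands at 17.0 kcal/mol below the complex of the two partners; N6-C1 is 1.49 Å long (bond order 0.97), N2-C5 is 1.60 Å long (0.88). The point at 99% of that stretch is not the path's end: its energy stands 16.1 kcal/mol above the minimum at the product end of the path. The step comes with a -33.1 kcal/mol reaction energy in electronic energy between the minima at the two ends of the path at B3LYP-D3(BJ)/def2-SVP in the gas phase.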